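`C/[CH:3]=[C:8](/O)[C:6](=[O:9])[NH:5]N`

Two bonds carry this step: N5-C3 forms and N5-C6 breaks. In the reactant `C/[CH:3]=[C:8](/O)[C:6](=[O:9])[NH:5]N` the nitrogen N5, which bears the terminal amino group, is attached to the carbonyl carbon C6. C6 is attached to C8, the carbon with the hydroxyl group, and C8 is joined by a double bond to C3, the carbon with the methyl group.

Where does the nitrogen end up? In the product `C[CH:3]([C:8](O)=[C:6]=[O:9])[NH:5]N` it stands on C3, and C6 keeps only C8 and O9 as neighbours. In the drawn structures C8-C3 drops to a single bond and C6-C8 rises to a double bond, so C8, C6 and O9 now make a chain of two double bonds.

Which atoms have to come together at the saddle point? N5 leaves C6 and reaches C3, and C8 links these two carbons. At the saddle point the reacting atoms N5, C6, C8 and C3 form a ring of four atoms.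

Where do the geometries come from? The saddle point and the minima on both sides were optimised at B3LYP-D3(BJ)/def2-SVP in the gas phase, and every other level is a single point on those geometries. A convention is needed for what comes next: unless something else is named, an energy here is an electronic energy at B3LYP-D3(BJ)/def2-SVP in the gas phase, and a barrier is counted from the minimum at the reactant end of the path.

How much does the barrier of this nitrogen shift move when the level changes? The nearest relative in name comes up at the start: in electronic energy in the gas phase, the change from B3LYP-D3(BJ)/def2-SVP to B3LYP/def2-SVP//B3LYP-D3(BJ)/def2-SVP moves the barrier, counted from the minimum at the reactant end of the path, by 0.2 kcal/mol, which counts as about the same.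

What does the next level do to it? According to the calculation, in electronic energy in the gas phase, the change from B3LYP-D3(BJ)/def2-SVP to M06-2X/def2-TZVP//B3LYP-D3(BJ)/def2-SVP raises the barrier, counted from the minimum at the reactant end of the path, by 2.0 kcal/mol.

And the remaining level? Here the calculation finds that in electronic energy in the gas phase, the change from B3LYP-D3(BJ)/def2-SVP to ωB97M-V/def2-TZVP//B3LYP-D3(BJ)/def2-SVP moves the barrier, counted from the minimum at the reactant end of the path, by 0.3 kcal/mol, which counts as about the same.

How high, then, does the saddle point of this step stand at each of the four levels? The calculation finds that, with the saddle point and the minima on both sides kept as optimised at B3LYP-D3(BJ)/def2-SVP, the barrier in electronic energy above the minimum at the reactant end of the path in the gas phase comes to 65.2 kcal/mol at B3LYP-D3(BJ)/def2-SVP, 65.0 kcal/mol at B3LYP/def2-SVP, 67.2 kcal/mol at M06-2X/def2-TZVP and 65.5 kcal/mol at ωB97M-V/def2-TZVP.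

What separates the two ends of the path? At the geometry's own level the calculation gives a reaction energy in electronic energy between the minima at the two ends of the path at B3LYP-D3(BJ)/def2-SVP in the gas phase that comes to 35.1 kcal/mol. The single points then give a reaction energy in electronic energy between the minima at the two ends of the path at B3LYP/def2-SVP//B3LYP-D3(BJ)/def2-SVP in the gas phase that comes to 34.7 kcal/mol. Next in the same order the calculation gives a reaction energy in electronic energy between the minima at the two ends of the path at M06-2X/def2-TZVP//B3LYP-D3(BJ)/def2-SVP in the gas phase that comes to 31.2 kcal/mol. For the remaining level it gives a reaction energy in electronic energy between the minima at the two ends of the path at ωB97M-V/def2-TZVP//B3LYP-D3(BJ)/def2-SVP in the gas phase that comes to 31.0 kcal/mol.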